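In `O=[C:6]=[CH:4]Br.FC(F)C[CH:2]=[O:1]>>O=[C:6]1[C@@H:4](Br)[C@H:2](CC(F)F)[O:1]1`, the bonds to be made are C4-C2 and C6-O1. Nothing is severed outright: C4-C6 drops to a single bond, and C2-O1 drops to a single bond. As drawn, from left to right, this step is a [2+2] cycloaddition of a ketene with a carbonyl compound to a beta-lactone.

What is the first molecule? `O=[C:6]=[CH:4]Br` is the ketene. C6 stands in the middle of its chain of three heavy atoms, with a double bond to an unlabelled oxygen on one side and a double bond to C4 on the other. C4 is the end carbon, and it carries a bromine atom and a hydrogen. C6 carries no substituent.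

What is the second? `[O:1]=[CH:2]CC(F)F` is an aldehyde. Its carbonyl carbon C2 has a double bond to O1 and carries a hydrogen and a two-carbon chain: a methylene group, then a terminal carbon with two fluorine atoms and a hydrogen. Neither fluorine stands on a reacting atom.

Which atom meets which? C4 of the ketene joins C2 of the aldehyde, carbon to carbon. C6 of the ketene joins O1 of the aldehyde, carbon to oxygen. Each molecule gives two neighbouring atoms to the new bonds.

What is new in `O=[C:6]1[O:1][C@@H:2](CC(F)F)[C@@H:4]1Br`? It has a ring of four atoms, running O1, C6, C4, C2. C6 keeps the unlabelled oxygen as a carbonyl group in that ring, C4 bears the bromine and its hydrogen, and C2 bears its hydrogen and the fluorinated chain. C4 and C2 are stereocentres, each drawn with a defined configuration.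

On geometries from B3LYP-D3(BJ)/def2-SVP throughout: electronic energies in the gas phase, with barriers from the separated molecules. 19.7 kcal/mol at B3LYP/def2-SVP, 14.7 kcal/mol at B3LYP-D3(BJ)/def2-SVP: this step's barrier moves by -5.0 kcal/mol between the two. Its class, 357 steps computed alike, has a median of -5.8 kcal/mol for that change, with eight of ten from -7.6 kcal/mol to -4.4 kcal/mol: this step lies inside that span. The barrier at B3LYP/def2-SVP with the class's median added came within 1.8 kcal/mol of the barrier at B3LYP-D3(BJ)/def2-SVP in eight of ten or more of these steps: allow for as much on a next step of the class. For this step too the sum came within the allowance: 13.9 kcal/mol, 0.8 kcal/mol from its barrier at B3LYP-D3(BJ)/def2-SVP.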